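The step in question is `O(/N=C/c1ccc(NC(NC(c2c(F)cccc2F)=O)=O)cc1)C[CH:4]=[CH2:9].c1cc(ccc1[C:5]#[N+:3][O-:8])F>>c1(F)ccc([C:5]2[CH2:9][C@H:4](CO/N=C/c3ccc(cc3)NC(=O)NC(c3c(cccc3F)F)=O)[O:8][N:3]=2)cc1`, and the bonds to be made in it are C9-C5 and C4-O8. Neither side of the drawing shows a bond broken outright. C9-C4 is a double bond in the reactants and turns into a single bond in the product. C5-N3 is a triple bond in the reactants and a double bond in the product.

In kind, the step is a cycloaddition of a nitrile oxide to a terminal alkene.

What sits on the reacting atoms? In the substrate, C9 is a terminal methylene carbon bearing only hydrogens. C4 bears one hydrogen and the methylene group that links it, through an oxygen, to the rest of the molecule. In the fluorophenyl nitrile oxide, C5 bears the fluorinated ring, N3 has a formal positive charge and O8 a formal negative one. The new ring of the product has five atoms.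

A sceptic has to ask several things of the transition state. How long are the two forming bonds there, and do they differ? How much bonding stands behind those distances? Does either molecule pass charge to the other?

The saddle point shows lengths of 2.17 Å for C9-C5 and 2.29 Å for C4-O8 at the transition state. The finished ring has C9-C5 of length 1.51 Å at the end of the path and a C4-O8 distance of 1.45 Å in the path's last minimum.

Distance is one measure, and bond order is the next one to ask for. For that measure, bond orders (Wiberg) and charges were taken from GFN2-xTB. The two new bonds have a C9-C5 bond order of 0.26 in the transition structure and a C4-O8 bond order of 0.18. And what of the bonds that the reactants bring with them? The calculation returns a C9-C4 bond order of 1.70 in the transition state, a C5-N3 bond order of 2.06 and an N3-O8 bond order of 1.38.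

Which way does charge go between the two molecules? The substrate has given up electron density at the saddle point, and the fluorophenyl nitrile oxide has taken up electron density at the saddle point.

The energy has to be known as well: how high does the barrier lie, and where does the step finish?

OrbMol v2 (a neural network potential) yielded both energies and geometries. The potential approximates ωB97M-V/def2-TZVPD. A small network trained on related steps at the potential's target DFT level corrected geometries and energies alike.

The zero is the separate molecules, with gas-phase electronic energy.

The computation yields a 6.4 kcal/mol barrier. For the whole step there is a -54.5 kcal/mol reaction energy, between the separate, relaxed molecules of both sides. A single initial conformer underlies the barrier.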